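`[N-:5]=[N+:8]=[O:4].CC[CH:3]=[C:1](C)C`

The ring in which the bonds change holds five atoms at the saddle point, the reacting atoms O4, N8, N5, C3 and C1 of this reaction: `[N-:5]=[N+:8]=[O:4].CC[CH:3]=[C:1](C)C>>CC[C@@H:3]1[N:5]=[N:8][O:4][C:1]1(C)C`. As drawn, from left to right, this step is a 1,3-dipolar cycloaddition of nitrous oxide to an alkene. Nitrous oxide, `[N-:5]=[N+:8]=[O:4]`, is a chain of three atoms, with N8 in the middle between N5 and O4. As drawn, N5 carries the negative formal charge and N8 the positive one, and N8 has a double bond to each neighbour. The alkene, `CC[CH:3]=[C:1](C)C`, has its double bond between C1 and C3. C1 carries two methyl groups; C3 carries one ethyl group and one hydrogen. Two bonds form: O4-C1 at one end of the chain and N5-C3 at the other. C1-C3 drops to a single bond, and O4-N8 drops to a single bond. In the product, `CC[C@@H:3]1[N:5]=[N:8][O:4][C:1]1(C)C`, the two new bonds close a ring, C1 now bears O4, C3 now bears N5 and is a stereocentre as drawn, and both formal charges are gone. Both barriers count from the separated molecules, at B3LYP-D3(BJ)/def2-SVP, with geometries and harmonic frequencies of that level, as ideal gases at 298.15 K and 1 atm each; in this class two molecules meet at the saddle point. The Gibbs free energy of activation is the electronic barrier plus the changes in zero-point energy and thermal enthalpy, plus the entropy term, which is minus the temperature times the change in entropy. This step's barrier goes from 21.8 kcal/mol in electronic energy to 34.1 kcal/mol in free energy: by +12.3 kcal/mol. The entropy term alone comes to +12.3 kcal/mol: at the saddle point two molecules move as one unit, and free motion has turned into vibration. 284 steps counted for the class: a median correction of +12.1 kcal/mol, four in five between +11.7 kcal/mol and +12.7 kcal/mol; this step's correction lies inside that range. With only the electronic barrier of a further step in hand: add 12.1 kcal/mol, keep 0.6 kcal/mol as margin; at least four of five counted steps lay inside. Tried on this step: 21.8 kcal/mol and 12.1 kcal/mol add up to 33.9 kcal/mol; the calculation gives 34.1 kcal/mol: 0.2 kcal/mol off, inside the margin.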